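`C[C@H:7](c1cccc(F)c1)/[CH:8]=[CH:9]\[CH:2]=[CH2:1]`

A methyl group, a fluorophenyl ring and one hydrogen, H7, sit on C7 in the reaction `C[C@H:7](c1cccc(F)c1)/[CH:8]=[CH:9]\[CH:2]=[CH2:1]>>C/[C:7](c1cccc(F)c1)=[CH:8]/[CH:9]=[CH:2]\[CH3:1]`. The fluorine stands meta to the ring carbon bonded to C7. The remaining substituent on C7 is a dienyl chain: C8 is bonded to C7 and joined by a double bond to C9, C9 is singly bonded to C2, and C2 is joined by a double bond to the methylene end, C1. C8, C9 and C2 each carry one hydrogen, and across the C8-C9 double bond C7 and C2 stand cis. With four different substituents, C7 is a stereocentre in the reactant. On the product side the carbon skeleton is unchanged, and the one atom with a new partner is H7: it has left C7 and now sits on C1, which has become a methyl group. C7 now carries the old methyl group, the fluorophenyl ring and a double bond to C8, so the stereocentre is gone. The diene has shifted along the chain: it spans C8 to C1 in the reactant and C7 to C2 in the product. In the reactant the saturated carbon C7 separates the ring from the diene; in the product the ring is attached to the double-bond carbon C7, so ring and diene are conjugated. Across the new double bond between C9 and C2, C8 and C1 stand cis. The hydrogen thus travels from one end of the five-carbon chain to the other, and every bond of the chain changes its order in the same step. How high is the saddle point for this passage of H7 along the chain? Each number in a solvent rests on single points at the gas-phase geometries, in electronic energy at B3LYP-D3(BJ)/def2-SVP, and is set against the gas phase; the barrier is counted from the minimum at the reactant end of the path; up to 0.5 kcal/mol counts as about the same. The calculation gives this hydrogen shift a barrier of 30.8 kcal/mol in the gas phase. The conductor-like model raises the barrier by 0.4 kcal/mol in acetonitrile and raises it by 0.2 kcal/mol in toluene: both count as about the same as in the gas phase. SMD raises the barrier by 0.3 kcal/mol in acetonitrile and leaves it unchanged to the tenth of a kcal/mol in toluene: both count as about the same as in the gas phase. For each solvent the two continuum models, the conductor-like one and SMD, give barriers within 0.5 kcal/mol of each other. Charges are IAO charges. The named atoms are the chain carbons C7, C8, C9, C2 and C1 and the travelling hydrogen H7; at them H7-C7 breaks, H7-C1 forms, C7-C8 and C9-C2 rise to double bonds, and C8-C9 and C2-C1 drop to single bonds. The named atoms bear about as much charge, whatever its sign, at the transition state as at the reactant end of the path. Of every 100 steps computed alike whose named atoms bear about as much charge, signs aside, at the transition state, acetonitrile in the conductor-like model lowers the barrier in 51, leaves it about the same in 33 and raises it in 16: this step is one of the 33 with about the same barrier; in SMD acetonitrile leaves this step's barrier about the same.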